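`COC[C:3]1=[CH:1][CH2:7][N:8]=[N:9][C@H:2]1C`

Two bonds have to go in every member of this series: C7-N8 and C2-N9 break, and dinitrogen leaves. The remaining changes rearrange what stays behind: C7-C1 rises to a double bond, C3-C2 rises to a double bond, and C1-C3 drops to a single bond, while N9-N8, a double bond in the reactant as drawn, ends as the triple bond of dinitrogen. Each reactant is a six-membered ring with two adjacent nitrogens. For the methoxymethyl member the change reads `COC[C:3]1=[CH:1][CH2:7][N:8]=[N:9][C@H:2]1C>>COC/[C:3]([CH:1]=[CH2:7])=[CH:2]/C.[N:8]#[N:9]`, which takes `COCC1=CCN=N[C@H]1C` to the diene `C=C/C(=C\C)COC` and `N#N`.

Only the group on C3 varies. In the reactant, C3 is doubly bonded to C1 and singly bonded to C2, and C2 carries N9 and a methyl group. The varied group thus stands directly on neither carbon that gives up a nitrogen: C2 is its neighbour, and C7 lies beyond C1. Read by the atom that joins the group to C3, the six members fall into three sets. Carbon is that atom in the methoxymethyl member, in the methyl member `CC1=CCN=N[C@H]1C` and in the (methoxycarbonyl)methyl member `COC(=O)CC1=CCN=N[C@@H]1C`. Oxygen is that atom in the isopropoxy member `CC(C)OC1=CCN=N[C@@H]1C` and the methoxycarbonyloxy member `COC(=O)OC1=CCN=N[C@H]1C`. Nitrogen is that atom in the acetyl(methyl)amino member `CC(=O)N(C)C1=CCN=N[C@@H]1C`. Cutting across these sets, the last three groups named other than isopropoxy each hold a carbonyl.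

How high is the barrier to expelling dinitrogen, and how far does it move as the group on C3 changes? For all energies in this discussion, barriers are counted from the reactant at its lowest located minimum; unless something else is named they are given in electronic energy, in the gas phase, at ωB97M-V/def2-TZVP//B3LYP-D3(BJ)/def2-SVP. Within the carbon-joined set, the barrier in electronic energy above the reactant at its lowest located minimum at ωB97M-V/def2-TZVP//B3LYP-D3(BJ)/def2-SVP in the gas phase for the methoxymethyl member, 16.7 kcal/mol, and that for the methyl member, 17.7 kcal/mol, are about the same. The isopropoxy and acetyl(methyl)amino groups form the next pair: the barrier in electronic energy above the reactant at its lowest located minimum at ωB97M-V/def2-TZVP//B3LYP-D3(BJ)/def2-SVP in the gas phase for the isopropoxy member, 19.0 kcal/mol, is higher than that for the acetyl(methyl)amino member, 15.0 kcal/mol. The two groups with a methoxycarbonyl unit make up the third pair: the barrier in electronic energy above the reactant at its lowest located minimum at ωB97M-V/def2-TZVP//B3LYP-D3(BJ)/def2-SVP in the gas phase for the methoxycarbonyloxy member, 15.8 kcal/mol, is lower than that for the (methoxycarbonyl)methyl member, 18.2 kcal/mol. Across all six, the calculation returns a range of 4.0 kcal/mol between the lowest and the highest value of the barrier in electronic energy above the reactant at its lowest located minimum at ωB97M-V/def2-TZVP//B3LYP-D3(BJ)/def2-SVP in the gas phase in the series.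

The transition state comes next, and with it the bond orders: bond orders are Wiberg bond orders in the IAO basis, at B3LYP-D3(BJ)/def2-SVP. How far have the two breaking bonds come at the saddle point? In the acetyl(methyl)amino member, C7-N8 stands at 39% of its change in bond order at the transition state of the acetyl(methyl)amino member, and C2-N9 stands at 39% of its change in bond order. At this saddle point, C2-N9 and C7-N8 are about equally far along at the transition state of the acetyl(methyl)amino member, and the transition state of the acetyl(methyl)amino member is early. Turning to the isopropoxy member, C7-N8 stands at 42% of its change in bond order at the transition state of the isopropoxy member, and C2-N9 stands at 43% of its change in bond order. Here C2-N9 and C7-N8 are about equally far along at the transition state of the isopropoxy member, and the transition state of the isopropoxy member is central.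

Bond lengths offer another view of these saddle points, set by set. The carbon-joined groups have C7-N8 at 1.91 Å and C2-N9 at 1.82 Å at the transition state of the methoxymethyl member, C7-N8 at 1.88 Å and C2-N9 at 1.85 Å at the transition state of the methyl member and C7-N8 at 1.88 Å and C2-N9 at 1.82 Å at the transition state of the (methoxycarbonyl)methyl member. The oxygen-joined groups have C7-N8 at 1.85 Å and C2-N9 at 1.89 Å at the transition state of the isopropoxy member and C7-N8 at 1.88 Å and C2-N9 at 1.85 Å at the transition state of the methoxycarbonyloxy member. The optimised structure with nitrogen on C3 has C7-N8 at 1.83 Å and C2-N9 at 1.86 Å at the transition state of the acetyl(methyl)amino member.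

Does the C2-N9 distance at the transition state go along with the barrier?

Among the six members, in three of the five pairs that differ in both, the lower barrier in electronic energy above the reactant at its lowest located minimum at ωB97M-V/def2-TZVP//B3LYP-D3(BJ)/def2-SVP in the gas phase goes with the shorter C2-N9 distance at the transition state, in the other two with the longer: the two do not go one way together; in five further pairs the barrier differs though that distance does not.

Now the reaction energies, again set by set. Among the carbon-joined groups, the step comes with a reaction energy for the methoxymethyl member of -34.9 kcal/mol in electronic energy between the separate, relaxed molecules of the two sides at ωB97M-V/def2-TZVP//B3LYP-D3(BJ)/def2-SVP in the gas phase. Beside it stands a reaction energy for the methyl member of -35.5 kcal/mol in electronic energy between the separate, relaxed molecules of the two sides at ωB97M-V/def2-TZVP//B3LYP-D3(BJ)/def2-SVP in the gas phase. The third of this set has a reaction energy for the (methoxycarbonyl)methyl member of -34.2 kcal/mol in electronic energy between the separate, relaxed molecules of the two sides at ωB97M-V/def2-TZVP//B3LYP-D3(BJ)/def2-SVP in the gas phase. With oxygen on C3, the step carries a reaction energy for the isopropoxy member of -34.0 kcal/mol in electronic energy between the separate, relaxed molecules of the two sides at ωB97M-V/def2-TZVP//B3LYP-D3(BJ)/def2-SVP in the gas phase. The other oxygen-joined group comes with a reaction energy for the methoxycarbonyloxy member of -35.2 kcal/mol in electronic energy between the separate, relaxed molecules of the two sides at ωB97M-V/def2-TZVP//B3LYP-D3(BJ)/def2-SVP in the gas phase. With nitrogen on C3, the calculation arrives at a reaction energy for the acetyl(methyl)amino member of -37.3 kcal/mol in electronic energy between the separate, relaxed molecules of the two sides at ωB97M-V/def2-TZVP//B3LYP-D3(BJ)/def2-SVP in the gas phase.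

Does the reaction energy go along with the barrier here?

Among the six members, in every pair that differs in both, the lower barrier in electronic energy above the reactant at its lowest located minimum at ωB97M-V/def2-TZVP//B3LYP-D3(BJ)/def2-SVP in the gas phase goes with the lower reaction energy between the separate, relaxed molecules of the two sides; in four further pairs the barrier differs though the reaction energy does not.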